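The bonds to be made and broken are read off the reaction `CC(=O)[CH:2]=[N+:8]=[N-:3].C[C:7](C)=[N:5]CC#N>>CC(=O)[C@@H:2]1[N:8]=[N:3][N:5](CC#N)[C:7]1(C)C`. The step drawn here, read from left to right, is a 1,3-dipolar cycloaddition of a diazo compound to an imine. Two bonds form: C2-C7 joins the diazo carbon to the imine carbon, and N3-N5 joins the terminal diazo nitrogen to the imine nitrogen. No bond between the reacting atoms breaks. C2-N8 drops to a single bond, and C7-N5 drops to a single bond. N8-N3 is drawn as a double bond on both sides of the arrow.

The diazo compound `CC(=O)[CH:2]=[N+:8]=[N-:3]` holds the chain C2, N8, N3. In the drawing, N8 carries a formal positive charge and N3 a formal negative charge. C2 bears one hydrogen and an acetyl group, and the carbonyl carbon of that group is bonded directly to C2. The imine `C[C:7](C)=[N:5]CC#N` has its carbon-nitrogen double bond between C7 and N5. C7 bears two methyl groups and no hydrogen. N5 bears a cyanomethyl group, whose methylene carbon stands between N5 and the cyano group. The acetyl group, the two methyl groups and the cyanomethyl group all appear unchanged in the product, and none of their bonds is among those that change.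

The product `CC(=O)[C@@H:2]1[N:8]=[N:3][N:5](CC#N)[C:7]1(C)C` is a neutral molecule with a ring of five atoms, which runs C2, N8, N3, N5, C7 and back to C2. Three adjacent ring atoms are nitrogens, and two are carbons. The formal charges of the diazo group are gone from the drawing. C2 now has four neighbours: N8, C7, the acetyl carbon and its hydrogen, and it is drawn as a stereocentre. C7 has N5, C2 and the two methyl carbons as neighbours and carries no hydrogen. N5 has N3, C7 and the methylene carbon as neighbours. Each new bond therefore ends at an atom that carries a substituent: C2-C7 links the acetyl-bearing carbon to the dimethyl-bearing carbon, and N3-N5 ends at the nitrogen with the cyanomethyl group. At the saddle point the reacting atoms C2, N8, N3, N5 and C7 form a ring of five atoms, with the carbonyl of the acetyl group s-trans to the C2-N8 bond.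

At B3LYP-D3(BJ)/def2-SVP in the gas phase: electronic energies, counted from the complex of the two partners; a bond's progress is the share made of its change in Wiberg bond order between the path's two ends. 30.6 kcal/mol up to the saddle point, -4.9 kcal/mol from end to end of the path. At the saddle point C2-C7 measures 2.08 Å (bond order 0.46) and N3-N5 measures 2.06 Å (bond order 0.39). On the mean the two forming bonds have come 41% of their way at the saddle point; the 53 steps of its class computed alike show a median of 37%, eight of ten between 33% and 41%: this step lies at the upper edge of that span, within a point of its end. Of these steps the half with a reaction energy of -14.6 kcal/mol or under has its saddle points at a median of 34%, the other half at 40%: in this class the bonds have come less far at the saddle points of the more downhill steps; this step is of the less downhill half. Its class beside two others computed alike, in the order of their median reaction energies; each gives that median and the median of how far the bonds have come at the saddle points: an allylboration of an aldehyde, 88 steps: -35.9 kcal/mol, 38%; this step's class, 53 steps: -14.6 kcal/mol, 37%; a Diels-Alder reaction of an azine with an alkene, 221 steps: -6.9 kcal/mol, 42%. In 60 of every 100 steps of this step's class the bond that stands in C2-C7's place is further along at the saddle point than the one in N3-N5's, in 0 the other way round; in 40 the two are level or no call can be made; for this step no call can be made. On a next step of this step's class allow for 4 points to either side of the class's median: eight of ten or more of its steps lie within that; less far the more downhill that next step is. At the more reliable ωB97M-V/def2-TZVP the median reaction energy for the Diels-Alder reaction of an azine with an alkene would be about -13 kcal/mol in place of -6.9 kcal/mol.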